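I begin with the drawing. My first molecule is `C/C(O)=C(/C)N=C=O`, and with labels it is `C/[C:6]([N:2]=[C:7]=O)=[C:3](/C)O`. I read it atom by atom. C6 and C3 share a double bond. C6 carries a methyl group and N2. C3 carries a methyl group and a hydroxyl group. N2 is doubly bonded to C7, and C7 is doubly bonded to an oxygen. That is an isocyanate group. N2 has no hydrogen in this drawing, and neither has C7. The slashes fix the arrangement at the carbon-carbon double bond, and I leave them as drawn. The second molecule is `[H][H]`, labelled `[H][H]`: two hydrogens, one bond.

What does the opening step change? In step 1 C7-Ha and N2-Hb form and Hb-Ha breaks. I commit to that. Dihydrogen adds across the nitrogen-carbon double bond of the isocyanate group. In the product Hb is on N2 and Ha is on C7. N2-C7 drops to a single bond between the two drawings. The reacting atoms are N2, C7, Ha and Hb. At the saddle point they form a ring of four atoms.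

What does that ring look like? The optimised saddle point has 1.49 Å for C7-Ha and 1.40 Å for N2-Hb and 0.99 Å for Hb-Ha at the saddle point of step 1. Next I want bond orders and charges. A word on what they are: bond orders are Wiberg bond orders in the IAO basis and charges are IAO charges, at B3LYP-D3(BJ)/def2-SVP on the data set's geometries. For the two new bonds the calculation finds C7-Ha with a bond order of 0.38 at the saddle point of step 1 and N2-Hb with a bond order of 0.33. The bond of dihydrogen comes out as Hb-Ha with a bond order of 0.36, and the isocyanate bond as N2-C7 with a bond order of 1.50. Where does the charge sit on the two hydrogens? I read 0.23 e on Hb and -0.08 e on Ha. The two heavy atoms of the ring carry -0.39 e on N2 and 0.44 e on C7.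

Now the product side. It is one molecule, `C/C(O)=C(/C)NC=O`, with labels `C/[C:6]([NH:2][CH:7]=O)=[C:3](/C)O`. I read off what has changed. N2 now bears Hb. C7 now bears Ha and keeps its double bond to oxygen. C7 is a formyl carbon on N2. The double bond between C6 and C3, both methyl groups and the hydroxyl group are drawn as in the reactant.

I want to carry my labels over the joint, and that needs a word.

The labels are carried from one step into the next, so that an atom has one label throughout. Where a molecule has several like atoms, which of them gets the label is our convention, no finding.

Next step. What can be redrawn in this molecule? In step 2 C3-C7 forms and N2-C7 breaks. I commit to that too. In the reactant of this step the formyl carbon C7 sits on N2. In the product it sits on C3. N2 and C3 are both bonded to C6. The reacting atoms N2, C6, C3 and C7 form a ring of four atoms at the saddle point. Two bonds of the frame change their order in the drawings. N2-C6 rises to a double bond. C3-C6 drops to a single bond. The hydroxyl group is on C3 in both drawings of this step, and the formyl oxygen is on C7 in both.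

How far apart are the atoms at this saddle point? The geometry shows 2.02 Å for C3-C7 and 1.54 Å for N2-C7 at the saddle point of step 2. In bond orders I find C3-C7 with a bond order of 0.41 and N2-C7 with a bond order of 0.83. The frame has N2-C6 with a bond order of 1.42 and C3-C6 with a bond order of 1.21. On charges I note 0.25 e on C7, -0.31 e on N2 and 0.12 e on C3. Which of the two bonds to the formyl carbon has come further at this saddle point? I leave that as a question.

The last side is `[H]/N=C(\C)C(C)(O)C=O`, with labels `C/[C:6](=[N:2]\[H])[C:3](C)(O)[CH:7]=O`. I read it. N2 is doubly bonded to C6 and bears Hb. C6 keeps its methyl group. C3 now has four single bonds: to C6, to a methyl group, to the hydroxyl oxygen and to C7. C7 is an aldehyde carbon with Ha and its oxygen.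

From the first structure to the last, by the labels: C7-Ha, N2-Hb and C3-C7 are there at the end and were not at the start; Hb-Ha and N2-C7 were there at the start and are not at the end.

Now the energies. How high do the saddle points lie?

A barrier counts from the side before its step, each molecule optimised on its own; all energies are electronic energies, without zero-point or thermal corrections, at B3LYP-D3/TZVP in the gas phase. The RGD1 data set reports no path followed from any of these saddle points at a DFT level: it tied each to its reaction by a trained classifier; the energies, at B3LYP-D3/TZVP, are the set's; the bond orders and charges, at B3LYP-D3(BJ)/def2-SVP on its geometries, are ours. This chain is our joining of separate entries of the data set: one entry's product is the next entry's reactant, and its energies in the two entries agree within 0.05 kcal/mol. Whether a molecule would take this road is not something that the numbers say. Step by step, in kcal/mol from the starting molecules, a minus sign for below: barrier 60.5, saddle point 60.5, product -20.7; barrier 59.4, saddle point 38.7, product -11.6.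

On the two barriers side by side: step 1's barrier, 60.5 kcal/mol, is the largest, but step 2's, 59.4 kcal/mol, lies within 3.0 kcal/mol of it: no step of this chain is called the slowest. On the last side: the end of this chain lies 11.6 kcal/mol below the starting molecules. On the rise: the largest rise of this chain, 60.5 kcal/mol, runs from the starting molecules to the saddle point of step 1. On the top: the saddle point of step 1, 60.5 kcal/mol above the starting molecules, is the highest point of this chain. For the second step, laid out term by term: the product of step 1 lies 20.7 kcal/mol below the starting molecules; step 2's barrier is 59.4 kcal/mol; so its saddle point lies 38.7 kcal/mol above the starting molecules.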